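`[cH:7]1[cH:10][n:11][n:1][cH:6][n:3]1.CN(C)/[CH:2]=[CH:8]/C=O`

C2 carries a dimethylamino group and C8 carries a formyl group, and the two share a double bond in `CN(C)/C=C/C=O`. C10 and C6 sit in the six-membered ring of `[cH:7]1[cH:10][n:11][n:1][cH:6][n:3]1`, which holds three nitrogens. C10 has N11 and C7 as neighbours. C6 stands between N1 and N3. I write the whole step down now: `[cH:7]1[cH:10][n:11][n:1][cH:6][n:3]1.CN(C)/[CH:2]=[CH:8]/C=O>>CN(C)[C@H:2]1[C@@H:10]2[CH:7]=[N:3][C@@H:6]([N:1]=[N:11]2)[C@@H:8]1C=O`

The step drawn here, read from left to right, is a Diels-Alder reaction of an azine with an alkene.

I count what changes as drawn. Two bonds form: C10-C2 and C6-C8. C2-C8 drops to a single bond. N11-N1 rises to a double bond, and so does C7-N3. In the drawn product C10 and C6 are bridgeheads, and three two-atom links join them: C7 and N3, N11 and N1, C2 and C8. That much I am sure of.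

Now I note what the forecaster reasoned from these structures. The forecaster reasoned that the ring should act as the electron-poor partner and that the alkene should act as the electron-rich one. The forecaster mistakenly reasoned that the dimethylamino group would make C2 strongly nucleophilic; that group in fact makes the far carbon, C8, the nucleophilic one. The forecaster judged that C10 and C6 would be electrophilic ends. C10-C2 was therefore expected to run far ahead of C6-C8 along the path. The forecaster concluded that a zwitterion-like stretch should come before C6-C8 closes, so the path should run in two stages. The forecaster judged that the transition state should be central. The forecaster reasoned that the match between the partners should ease the barrier, and that disrupting the ring should still cost energy.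

I walk the path now. What follows is electronic energy at B3LYP-D3(BJ)/def2-SVP in the gas phase, with each barrier counted from the complex of the two partners, wherever nothing else is named. The bond orders are of Wiberg's kind, in the IAO basis.

I look at C10-C2 and C6-C8 on the climb: once 24% of the stretch of the path in which the bonds change lies behind, the electronic energy at B3LYP-D3(BJ)/def2-SVP in the gas phase has come to 22.1 kcal/mol above the complex of the two partners; C10-C2 measures 2.66 Å (bond order 0.08), C6-C8 measures 2.20 Å (0.22).

Where does the transition state lie? The transition state lies at 50% of the stretch of the path in which the bonds change. The blind forecast that the transition state would be central holds: judged by how far the bond changes have come at the transition state, 46% on average (under 40% early, over 60% late), the transition state is central; the per cent of the stretch says where it lies on the way, which is another measure.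

How high is it? The calculation gives a barrier that comes to 30.6 kcal/mol in electronic energy above the complex of the two partners at ωB97M-V/def2-TZVP//B3LYP-D3(BJ)/def2-SVP in the gas phase. The path itself has a barrier that comes to 30.1 kcal/mol in electronic energy above the complex of the two partners at B3LYP-D3(BJ)/def2-SVP in the gas phase. The blind forecast of 13.0 kcal/mol for the barrier in electronic energy above the complex of the two partners at B3LYP-D3(BJ)/def2-SVP in the gas phase turned out 17.1 kcal/mol too low.

Do C10-C2 and C6-C8 change together or one after the other? At the transition state, C6-C8 is further along than C10-C2. C6-C8 is half changed at 41% of the stretch of the path in which the bonds change. C10-C2 is half changed at 71% of that stretch. On the sequence, the blind forecast that C10-C2 would change before C6-C8 along the path does not hold: along the path C10-C2 lags behind C6-C8. As for the shape of the path, the forecast that the path would run in two stages does not hold: along the path the bonds change in one stage.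

I return to C10-C2 and C6-C8: once 76% of the stretch of the path in which the bonds change lies behind, the electronic energy at B3LYP-D3(BJ)/def2-SVP in the gas phase has come to 26.8 kcal/mol above the complex of the two partners; C10-C2 measures 2.09 Å (bond order 0.50), C6-C8 measures 1.62 Å (0.85).

At 76% of that stretch the path is not yet at its end: the energy there lies 12.7 kcal/mol above the minimum at the product end of the path. The step comes with a 14.1 kcal/mol reaction energy in electronic energy between the minima at the two ends of the path at B3LYP-D3(BJ)/def2-SVP in the gas phase. With the geometries unchanged, a better level, ωB97M-V/def2-TZVP, gives this step a reaction energy of +5.2 kcal/mol.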